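`C[CH2:3][OH:5].COC(OC)[CH:4]=[O:8]`

H3-C4 and H5-O8 have to be made, and H3-C3 and O5-H5 have to be broken, in this reaction as drawn: `C[CH2:3][OH:5].COC(OC)[CH:4]=[O:8]>>C[CH:3]=[O:5].COC(OC)[CH2:4][OH:8]`. On the left, C3 carries O5 and H3, and O5 carries H5. C4 is double-bonded to O8 and is joined to the carbon that bears the two methoxy groups. On the right, C4 carries the former H3, and the former H5 sits on O8. H3 passes from C3 to C4, and H5 passes from O5 to O8. C3-O5 rises to a double bond, and C4-O8 drops to a single bond.

As drawn, from left to right, this step is an uncatalysed transfer of two hydrogens from an alcohol to a carbonyl group.

As someone who makes molecules, I want to know what this exchange of hydrogens costs, and how much that figure depends on the method behind it. The saddle point and the minima on both sides were optimised at B3LYP-D3(BJ)/def2-SVP in gas phase. The two other levels, PBE0-D3(BJ)/def2-TZVP and ωB97X-D/def2-SVP, are single points on those structures. Two questions are open. By how much does each single-point level shift the barrier? And what height does each level give it?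

Unless something else is named, an energy here is an electronic energy at B3LYP-D3(BJ)/def2-SVP in the gas phase and a barrier is counted from the separated molecules.

Start with the shifts. For the first single-point level, in electronic energy in the gas phase, the change from B3LYP-D3(BJ)/def2-SVP to PBE0-D3(BJ)/def2-TZVP//B3LYP-D3(BJ)/def2-SVP raises the barrier, counted from the separated molecules, by 1.9 kcal/mol. With the remaining one, in electronic energy in the gas phase, the change from B3LYP-D3(BJ)/def2-SVP to ωB97X-D/def2-SVP//B3LYP-D3(BJ)/def2-SVP raises the barrier, counted from the separated molecules, by 3.7 kcal/mol.

Now the heights themselves, in the same order, beginning with the level of the optimised structures. The calculation puts this step at a barrier of 15.4 kcal/mol above the separated molecules, in electronic energy at B3LYP-D3(BJ)/def2-SVP in the gas phase. The next single point gives a barrier of 17.3 kcal/mol above the separated molecules, in electronic energy at PBE0-D3(BJ)/def2-TZVP//B3LYP-D3(BJ)/def2-SVP in the gas phase. The remaining single point comes out at a barrier of 19.1 kcal/mol above the separated molecules, in electronic energy at ωB97X-D/def2-SVP//B3LYP-D3(BJ)/def2-SVP in the gas phase.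

What remains is the energy between the two sides of the reaction, taken in the same order. For the optimised structures themselves, the result is a reaction energy of -6.2 kcal/mol between the separate, relaxed molecules of the two sides, in electronic energy at B3LYP-D3(BJ)/def2-SVP in the gas phase. The next single point gives a reaction energy of -5.8 kcal/mol between the separate, relaxed molecules of the two sides, in electronic energy at PBE0-D3(BJ)/def2-TZVP//B3LYP-D3(BJ)/def2-SVP in the gas phase. The remaining single point comes out at a reaction energy of -6.5 kcal/mol between the separate, relaxed molecules of the two sides, in electronic energy at ωB97X-D/def2-SVP//B3LYP-D3(BJ)/def2-SVP in the gas phase. Outside that comparison, ωB97M-V/def2-TZVP, which benchmarks usually find more accurate, gives this step a barrier of 24.6 kcal/mol on the same geometries.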